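What is the barrier of the step `C1CC[C:9]([CH-:2][N+:7]#[C:6]C2CC2)=[C:1]([CH3:3])C1>>C1CC/[C:9](=[CH:2]/[N:7]=[CH:6]/C2CC2)[C:1](=[CH2:3])C1`, and which numbers can stand under that word?

The bond H3-C6 forms and the bond H3-C3 breaks. H3 leaves the methyl carbon C3, which stands on C1, and arrives at the nitrile carbon C6, which carries the three-membered ring. The reactant also holds a six-membered ring. In the reactant as drawn, C2 bears a formal negative charge and N7 a formal positive charge, and the product as drawn carries no formal charge. Four further drawn changes belong to the same step: C3-C1 rises to a double bond, C9-C2 rises to a double bond, C1-C9 drops to a single bond, and C6-N7 drops from a triple to a double bond.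

The step drawn here, read from left to right, is a [1,6] shift of hydrogen from a methyl group, cis to the dipole on the far carbon of the vinyl group, to the nitrile carbon of a C-vinyl nitrile ylide, giving a 2-azatriene.

Three questions are open. How high is the saddle point between these two structures? What happens to that number from one kind of energy to the next? From which minimum does the count start?

The level is ωB97M-V/def2-TZVP//B3LYP-D3(BJ)/def2-SVP in the gas phase, the energies are given in electronic energy and a barrier is counted from the reactant at its lowest located minimum, unless something else is named. The calculation assigns this step a barrier of 16.0 kcal/mol at ωB97M-V/def2-TZVP//B3LYP-D3(BJ)/def2-SVP in the gas phase, in electronic energy, above the reactant at its lowest located minimum.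

Zero-point energy is the vibrational energy that a molecule retains even at absolute zero. Once this term enters, the step has a barrier of 13.7 kcal/mol at ωB97M-V/def2-TZVP//B3LYP-D3(BJ)/def2-SVP in the gas phase, in electronic energy with zero-point energy, above the reactant at its lowest located minimum. At B3LYP-D3(BJ)/def2-SVP in the gas phase, electronic energy with zero-point energy in place of electronic energy lowers the barrier, counted from the reactant at its lowest located minimum, by 2.3 kcal/mol.

Enthalpy is the next kind of energy. Here the step has a barrier of 12.8 kcal/mol at ωB97M-V/def2-TZVP//B3LYP-D3(BJ)/def2-SVP in the gas phase, in enthalpy, above the reactant at its lowest located minimum. At B3LYP-D3(BJ)/def2-SVP in the gas phase, enthalpy in place of electronic energy lowers the barrier, counted from the reactant at its lowest located minimum, by 3.2 kcal/mol.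

Free energy comes next, in its harmonic form, and the step shows a barrier of 15.3 kcal/mol at ωB97M-V/def2-TZVP//B3LYP-D3(BJ)/def2-SVP in the gas phase, in free energy (harmonic, 1 atm), above the reactant at its lowest located minimum. At B3LYP-D3(BJ)/def2-SVP in the gas phase, free energy (harmonic, 1 atm) in place of electronic energy moves the barrier, counted from the reactant at its lowest located minimum, by 0.7 kcal/mol: the two values count as about the same.

The treatment of the low modes is a further choice within free energy. With it the step shows a barrier of 14.9 kcal/mol at ωB97M-V/def2-TZVP//B3LYP-D3(BJ)/def2-SVP in the gas phase, in free energy (low modes after Grimme, 1 atm), above the reactant at its lowest located minimum. At B3LYP-D3(BJ)/def2-SVP in the gas phase, free energy (low modes after Grimme, 1 atm) in place of electronic energy lowers the barrier, counted from the reactant at its lowest located minimum, by 1.1 kcal/mol.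

The standard state is the last setting to change. The harmonic treatment then stands at a barrier of 15.3 kcal/mol at ωB97M-V/def2-TZVP//B3LYP-D3(BJ)/def2-SVP in the gas phase, in free energy (harmonic, 1 M), above the reactant at its lowest located minimum. The treatment of the low modes stands at a barrier of 14.9 kcal/mol at ωB97M-V/def2-TZVP//B3LYP-D3(BJ)/def2-SVP in the gas phase, in free energy (low modes after Grimme, 1 M), above the reactant at its lowest located minimum.

Now the starting point of the count. Every value so far begins at the reactant `CC1=C([CH-][N+]#CC2CC2)CCCC1` in its lowest minimum. The reactant end of the path has a minimum of its own, and that minimum is a second starting point. Counted from there, the step has a barrier of 14.7 kcal/mol at ωB97M-V/def2-TZVP//B3LYP-D3(BJ)/def2-SVP in the gas phase, in electronic energy, above the minimum at the reactant end of the path.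

Where does the step lead? It ends at `C=C1CCCC/C1=C/N=C/C1CC1`. The step shows a -13.1 kcal/mol reaction energy at B3LYP-D3(BJ)/def2-SVP in the gas phase, in electronic energy, between the minima at the two ends of the path. The step has a -18.4 kcal/mol reaction energy at ωB97M-V/def2-TZVP//B3LYP-D3(BJ)/def2-SVP in the gas phase, in electronic energy, between the minima at the two ends of the path.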